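`CC[C@H:3](COC)[C:7](=O)[N:9]=[N+:5]=[N-:6]`

You have three bonds to settle in this step, C3-N9, C3-C7 and N9-N5, and here they are in the drawing: `CC[C@H:3](COC)[C:7](=O)[N:9]=[N+:5]=[N-:6]>>CC[C@H:3](COC)[N:9]=[C:7]=O.[N:5]#[N:6]`. The step drawn here, read from left to right, is a Curtius rearrangement.

What stands on the left? One molecule, the acyl azide `CC[C@H:3](COC)[C:7](=O)[N:9]=[N+:5]=[N-:6]`. Its carbonyl carbon C7 carries a double-bonded oxygen, C3 and N9. The azide chain runs from N9 through N5 to N6, with a formal positive charge on N5 and a formal negative charge on N6. C3 is a stereocentre, and you find a hydrogen, an ethyl group and a methoxymethyl group on it. What stands on the right? Two molecules, the isocyanate `CC[C@H:3](COC)[N:9]=[C:7]=O` and dinitrogen `[N:5]#[N:6]`, neither with a formal charge. Which bond is new? C3-N9 forms, joining two atoms that are apart on the left. Which bonds are gone? C3-C7 breaks, and N9-N5 breaks. You can say that C3 passes from C7 to N9. C7-N9 rises to a double bond. In the isocyanate, N9 stands between C3 and C7, and C7 ends the chain with its oxygen. N5 and N6 make up the dinitrogen, and N5-N6 is drawn triple there, double on the left.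

The energies are electronic, in the gas phase; both levels are run on one set of geometries, from B3LYP-D3(BJ)/def2-SVP; reaction energies are differences between the separate, relaxed molecules of the two sides. This step's reaction energy reads -49.0 kcal/mol at B3LYP/def2-SVP and -46.3 kcal/mol at B3LYP-D3(BJ)/def2-SVP, a shift of +2.7 kcal/mol. Among the 224 steps counted for this class, the shift has its median at +3.2 kcal/mol; +2.4 kcal/mol to +3.8 kcal/mol holds eight of ten; among those counted, this step lies inside that span. For a further step of this class, its reaction energy at B3LYP/def2-SVP plus 3.2 kcal/mol stands for the one at B3LYP-D3(BJ)/def2-SVP, usually to within 0.8 kcal/mol, that span's farthest reach from its median; that margin is on the change of level alone. Applied to this step, the rule turns -49.0 kcal/mol into -45.8 kcal/mol (plus 3.2 kcal/mol), against -46.3 kcal/mol at B3LYP-D3(BJ)/def2-SVP; the two values lie 0.5 kcal/mol apart, inside the margin.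

How often such an estimate holds was counted on some computed cases of the class; for further cases it may hold less often.

On the same geometries the more reliable ωB97M-V/def2-TZVP gives this step a reaction energy of -54.8 kcal/mol.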